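`C[C@@H:4]1[CH:9]=[C:2](F)[CH2:3][S:7]1(=O)=O>>C/[CH:4]=[CH:9]/[C:2](F)=[CH2:3].O=[S:7]=O` is the fluoro member, `C[Si](C)(C)O[C:2]1=[CH:9][C@@H:4](C)[S:7](=O)(=O)[CH2:3]1>>C[Si](C)(C)O[C:2](/[CH:9]=[CH:4]/C)=[CH2:3].O=[S:7]=O` the trimethylsiloxy member. Taken from left to right as drawn, each of the two reactions is a cheletropic loss of sulfur dioxide from a 3-sulfolene to a diene. One group separates the two structures: C2 bears a fluorine atom in the fluoro member and a trimethylsiloxy group, attached through its oxygen atom, in the trimethylsiloxy member. The left-hand side of each reaction is one molecule, a five-membered ring. Its ring atoms are S7, which also carries two oxygen atoms, then C3, C2, C9 and C4, and C4 carries a methyl group. The right-hand side is two molecules: sulfur dioxide, which holds S7, and an open chain running from C3 through C2 and C9 to C4 and its methyl carbon. In both reactions C4-S7 and C3-S7 break, and no new bond joins atoms that are apart on the left-hand side. C9-C2, the double bond of the ring, drops to a single bond, while C4-C9 and C2-C3 each rise to a double bond. The changed group stands on C2 on both sides. C2 is itself an atom whose bonds change, as a member of C9-C2 and C2-C3, and it is next to C3, which loses its bond to S7.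

A reaction energy is, for both members, the difference between the separate, relaxed molecules of the two sides, left-hand side subtracted from right-hand side; neither the level nor the medium changes: each number is a reaction energy at B3LYP-D3(BJ)/def2-SVP in the gas phase; the four numbers rest on the structures optimised at B3LYP-D3(BJ)/def2-SVP, on which the harmonic frequencies are computed at the same level; lower means more negative or less positive, and a lower member is named only where the two differ by more than 1.0 kcal/mol; a molecule's zero-point-corrected energy takes in, beside the electronic energy, the energy that its harmonic vibrations keep at absolute zero. The reaction energies in electronic energy are 3.5 kcal/mol (the fluoro member) and 8.6 kcal/mol (the trimethylsiloxy member); the two differ by 5.1 kcal/mol, with the fluoro member the lower. In the zero-point-corrected energy, -0.3 kcal/mol is computed as the reaction energy of the fluoro member, 4.6 kcal/mol as that of the trimethylsiloxy member; the difference comes to 4.9 kcal/mol, and the lower value belongs to the fluoro member. Subtracting the fluoro member's reaction energy from the trimethylsiloxy member's gives the energy of a formal exchange: the trimethylsiloxy member's reaction forwards, the fluoro member's backwards. As the kind of energy changes, the fluoro member's reaction energy shifts by -3.8 kcal/mol, the trimethylsiloxy member's by -4.0 kcal/mol: the difference goes from +5.1 kcal/mol to +4.9 kcal/mol, a change of 0.2 kcal/mol. From 286 reactions of this class 406 pairs were formed and counted: by size, reaction energies shift by 3.5 kcal/mol in the median and differences change by 0.2 kcal/mol; eight in ten differences change by no more than 0.3 kcal/mol; 299 pairs can be ranked in electronic energy, and in the zero-point-corrected energy the ranking is unchanged in 292, reversed in none and lost, as too close, in 7; this pair is one of the pairs counted for the class. If a pair is a new one of this class, take the difference in the zero-point-corrected energy to be its value in electronic energy: within 0.3 kcal/mol of that value eight times out of ten; in 292 of the 299 ranked pairs the lower member stays the same; a difference changes by 0.2 kcal/mol in the median, a reaction energy on its own shifts by 3.5 kcal/mol: at least twice as much; the 0.3 kcal/mol reflects how the differences scatter, not how accurate the harmonic treatment is. Carried over unchanged, this pair's difference would be off by 0.2 kcal/mol, within the 0.3 kcal/mol allowed; the fluoro member stays the lower member, in electronic energy and in the zero-point-corrected energy.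

How often such an estimate holds was counted on some computed cases of the class; for further cases it may hold less often.

The electronic reaction energies are better taken from ωB97M-V/def2-TZVP, which on the same geometries gives +13.1 kcal/mol for the fluoro member and +16.6 kcal/mol for the trimethylsiloxy member. With zero-point energy that makes +9.3 kcal/mol for the fluoro member, which is uphill, not downhill.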